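`CC[C:4](=[CH2:5])[CH:6]=[O:2].C1C[CH:3]=[CH:1]O1`

I start with the ring in which the bonds change. At the saddle point the reacting atoms close a ring of six: C1, C3, C5, C4, C6, O2. I fix that before anything else.

Now the two molecules. One is `CC[C:4](=[CH2:5])[CH:6]=[O:2]`. It carries an ethyl group on C4, a methylene end at C5 and an aldehyde at C6 with O2. The other is `C1C[CH:3]=[CH:1]O1`, a five-membered cyclic ether with its double bond between C3 and C1, and C1 sits next to the ring oxygen.

I go round the bonds. C5-C3 forms. O2-C1 forms. That makes two new bonds. Inside the aldehyde partner, C5-C4 drops to a single bond and C6-O2 drops to a single bond. Between them, C4-C6 rises to a double bond. In the cyclic ether, C3-C1 drops to a single bond. Nothing breaks outright. The product is `CC[C:4]1=[CH:6][O:2][C@@H:1]2OCC[C@@H:3]2[CH2:5]1`, two fused rings sharing C1 and C3. The approach here is the exo one.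

I commit to that reading of the step. The geometries, the saddle point and the minima on both sides, were optimised at B3LYP-D3(BJ)/def2-SVP. The other levels are single points on those geometries.

What is open? How high is the barrier at the geometry's own level? What do the other levels give for it? How much energy does the step set free at each of them? And by how much does each level differ from the geometry's own?

I need a convention for the energies: the level is B3LYP-D3(BJ)/def2-SVP in the gas phase and the energies are given in electronic energy, unless something else is named; a barrier is counted from the separated molecules.

Barriers come next. In the calculation, on the geometries optimised at B3LYP-D3(BJ)/def2-SVP, the saddle point's and those of the minima on both sides, the barrier in electronic energy above the separated molecules in the gas phase comes to 14.7 kcal/mol at B3LYP-D3(BJ)/def2-SVP, 14.2 kcal/mol at B3LYP-D3(BJ)/6-31G(d) and 16.5 kcal/mol at PBE0-D3(BJ)/def2-TZVP.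

Now the reaction energies, in the same order of levels. The geometry's own level yields a -33.2 kcal/mol reaction energy in electronic energy between the separate, relaxed molecules of the two sides at B3LYP-D3(BJ)/def2-SVP in the gas phase. Next I read a -32.8 kcal/mol reaction energy in electronic energy between the separate, relaxed molecules of the two sides at B3LYP-D3(BJ)/6-31G(d)//B3LYP-D3(BJ)/def2-SVP in the gas phase. The third entry is a -35.9 kcal/mol reaction energy in electronic energy between the separate, relaxed molecules of the two sides at PBE0-D3(BJ)/def2-TZVP//B3LYP-D3(BJ)/def2-SVP in the gas phase.

That leaves the shifts against the geometry's own level. In electronic energy in the gas phase, the change from B3LYP-D3(BJ)/def2-SVP to B3LYP-D3(BJ)/6-31G(d)//B3LYP-D3(BJ)/def2-SVP moves the barrier, counted from the separated molecules, by 0.5 kcal/mol, which counts as about the same. In electronic energy in the gas phase, the change from B3LYP-D3(BJ)/def2-SVP to PBE0-D3(BJ)/def2-TZVP//B3LYP-D3(BJ)/def2-SVP raises the barrier, counted from the separated molecules, by 1.8 kcal/mol.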